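All four paths start from the same two molecules, the diene `N#C[C:6]1=[CH:2]C[CH:1]=[CH:7]1` and the dienophile `COC[CH:9]=[S:5]`. What can be read off these structures before any number is asked for? The diene is a five-membered ring with the cyano group on C6, its double bonds are C2-C6 and C1-C7, and its free ends are C2 and C1. The dienophile has its methoxymethyl group on C9 and a carbon-sulfur double bond, C9-S5. In every path two bonds form, each joining one atom of the dienophile to one end of the diene. In every drawn product C6-C7 rises to a double bond, while C2-C6, C1-C7 and C9-S5 each drop to a single bond. At each transition state the reacting atoms form a ring of six atoms.

Where, then, do the paths part? The endo sulfur opposite inner substituent path and the exo sulfur opposite inner substituent path form C2-C9 and C1-S5, as drawn in `N#C[C:6]1=[CH:2]C[CH:1]=[CH:7]1.COC[CH:9]=[S:5]>>COC[C@H:9]1[C@@H:2]2C[C@@H:1]([CH:7]=[C:6]2C#N)[S:5]1`. They give `COC[C@@H:9]1[S:5][C@@H:1]2[CH:7]=[C:6](C#N)[C@H:2]1C2` and `COC[C@H:9]1[S:5][C@@H:1]2[CH:7]=[C:6](C#N)[C@H:2]1C2`, in that order. The endo sulfur near inner substituent path and the exo sulfur near inner substituent path form C1-C9 and C2-S5, as drawn in `N#C[C:6]1=[CH:2]C[CH:1]=[CH:7]1.COC[CH:9]=[S:5]>>COC[C@@H:9]1[C@H:1]2C[C@H:2]([C:6](C#N)=[CH:7]2)[S:5]1`. There S5 ends up on C2, the neighbour of the cyano-bearing C6, and the products are `COC[C@H]1S[C@@H]2C[C@H]1C=C2C#N` and `COC[C@H]1S[C@H]2C[C@@H]1C=C2C#N`. Within each pair the new bonds are the same, and the paths differ in stereochemistry alone: endo or exo, with methoxymethyl as the reference group.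

Three things remain open. How far have the new bonds come at each transition state? How high is each barrier? Do the two new bonds of a path keep pace with each other?

Lengths alone cannot answer the first question, and bond orders need a definition. The bond orders are of Wiberg's kind, in the IAO basis, at B3LYP-D3(BJ)/def2-SVP. Take the endo path that puts S5 on C1: its saddle point has 2.23 Å for C2-C9 and 2.60 Å for C1-S5 at the transition state of the endo sulfur opposite inner substituent path, and on average the two forming bonds stand at 31% of their change in bond order. Its exo partner shows 2.23 Å for C2-C9 and 2.64 Å for C1-S5 at the transition state of the exo sulfur opposite inner substituent path, and on average the two forming bonds stand at 31% of their change in bond order. The endo path that puts S5 on C2 shows 2.27 Å for C1-C9 and 2.53 Å for C2-S5 at the transition state of the endo sulfur near inner substituent path, and on average the two forming bonds stand at 33% of their change in bond order. Its exo partner shows 2.28 Å for C1-C9 and 2.54 Å for C2-S5 at the transition state of the exo sulfur near inner substituent path, and on average the two forming bonds stand at 32% of their change in bond order.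

Only now can heights be asked for. Unless the sentence names something else, read every energy as electronic energy at ωB97M-V/def2-TZVP on geometries from B3LYP-D3(BJ)/def2-SVP in the gas phase and every barrier as measured from the separated molecules. How high is each saddle point? In rising order of the barrier in electronic energy above the separated molecules at ωB97M-V/def2-TZVP//B3LYP-D3(BJ)/def2-SVP in the gas phase: the endo sulfur opposite inner substituent path, 1.2 kcal/mol; the endo sulfur near inner substituent path, 2.8 kcal/mol; the exo sulfur opposite inner substituent path, 4.8 kcal/mol, and the exo sulfur near inner substituent path, 5.6 kcal/mol, about the same.

The two endo paths differ in where S5 ends up, and that gap deserves a look of its own: the barrier in electronic energy above the separated molecules at ωB97M-V/def2-TZVP//B3LYP-D3(BJ)/def2-SVP in the gas phase of the endo sulfur near inner substituent path lies 1.6 kcal/mol above that of the endo sulfur opposite inner substituent path. Between these two, the endo sulfur opposite inner substituent path is favoured over the endo sulfur near inner substituent path, of the paths computed. What of the exo paths? For the one with S5 on C1, the barrier in electronic energy above the separated molecules at ωB97M-V/def2-TZVP//B3LYP-D3(BJ)/def2-SVP in the gas phase of the endo sulfur opposite inner substituent path lies 3.6 kcal/mol below that of the exo sulfur opposite inner substituent path. For the one with S5 on C2, the barrier in electronic energy above the separated molecules at ωB97M-V/def2-TZVP//B3LYP-D3(BJ)/def2-SVP in the gas phase of the exo sulfur near inner substituent path lies 4.4 kcal/mol above that of the endo sulfur opposite inner substituent path. Across the series the calculation finds a range of 4.4 kcal/mol between the lowest and the highest value of the barrier in electronic energy above the separated molecules at ωB97M-V/def2-TZVP//B3LYP-D3(BJ)/def2-SVP in the gas phase in the series.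

Are the products ordered in the same way? In rising order of the reaction energy in electronic energy between the separate, relaxed molecules of the two sides at ωB97M-V/def2-TZVP//B3LYP-D3(BJ)/def2-SVP in the gas phase: the endo sulfur opposite inner substituent path, -37.5 kcal/mol; the endo sulfur near inner substituent path, -35.9 kcal/mol, and the exo sulfur opposite inner substituent path, -35.9 kcal/mol, and the exo sulfur near inner substituent path, -35.4 kcal/mol, about the same.

What sets the transition states apart? Take the question of pace: in rising order of the synchronicity at the transition state: the exo sulfur opposite inner substituent path, 0.88, and the endo sulfur opposite inner substituent path, 0.89, about the same; the exo sulfur near inner substituent path, 0.98, and the endo sulfur near inner substituent path, 0.99, about the same. For the pair with S5 on C2 the answer can be read bond by bond: at the transition state of the endo sulfur near inner substituent path, C1-C9 and C2-S5 are about equally far along, and at the transition state of the exo sulfur near inner substituent path, C1-C9 and C2-S5 are about equally far along. Where on the path do these saddle points stand? The transition state is early in all four paths.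

One last question remains: what do the barriers come to with the functional used for the geometries? The calculation gives a barrier of -5.4 kcal/mol in electronic energy above the separated molecules at B3LYP-D3(BJ)/def2-SVP in the gas phase on the endo sulfur opposite inner substituent path. Beside it stands a barrier of -2.9 kcal/mol in electronic energy above the separated molecules at B3LYP-D3(BJ)/def2-SVP in the gas phase on the endo sulfur near inner substituent path. Next comes a barrier of -1.8 kcal/mol in electronic energy above the separated molecules at B3LYP-D3(BJ)/def2-SVP in the gas phase on the exo sulfur opposite inner substituent path. The series closes with a barrier of -0.6 kcal/mol in electronic energy above the separated molecules at B3LYP-D3(BJ)/def2-SVP in the gas phase on the exo sulfur near inner substituent path.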